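In the reaction `C[C:6]([O:7][CH2:2][CH:1]=[CH2:4])=[S:5]>>C[C:6](=[O:7])[S:5][CH2:4][CH:1]=[CH2:2]`, a methyl group sits on C6, which also carries a double bond to S5 and a single bond to O7. O7 bears an allyl chain through its methylene carbon C2; C1 is the methine carbon in the middle of that chain, and C4 is the terminal methylene end, joined to C1 by a double bond. The atoms S5, C6, O7, C2, C1 and C4 form an open chain in the reactant. The step drawn here, read from left to right, is a concerted [3,3] rearrangement of an O-allylic thiono compound to the S-allylic thiolo compound. S5-C4 forms and O7-C2 breaks. C6-O7 rises to a double bond, S5-C6 drops to a single bond, C2-C1 rises to a double bond and C1-C4 drops to a single bond. New in the product are a carbonyl group at C6 and a sulfur atom that bears the allyl chain through C4. Counted from the reactant at its lowest located minimum: electronic energies, gas phase, geometries from B3LYP-D3(BJ)/def2-SVP throughout. From B3LYP-D3(BJ)/def2-SVP to ωB97M-V/def2-TZVP this step's barrier goes from 30.4 kcal/mol to 34.8 kcal/mol: by +4.4 kcal/mol. Its class, 201 steps computed alike, has a median of +5.1 kcal/mol for that change, with eight of ten from +4.1 kcal/mol to +5.8 kcal/mol: this step lies inside that span. To estimate the barrier at ωB97M-V/def2-TZVP of a next step computed alike, take its barrier at B3LYP-D3(BJ)/def2-SVP, add the median of the class and keep 1.0 kcal/mol as allowance; eight of ten or more of the counted steps lay inside. This step's own barriers, 30.4 kcal/mol at B3LYP-D3(BJ)/def2-SVP and 34.8 kcal/mol at ωB97M-V/def2-TZVP, differ by 4.4 kcal/mol; once the median is added the distance is 0.7 kcal/mol (the sum: 35.5 kcal/mol): within the allowance. This step is itself among the 201 steps counted.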